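Let us begin with what is drawn on the board. The diene is `Br[C:3]([CH:1]=[CH2:5])=[CH2:6]`, with bromine on C3 and with C5 and C6 as its two ends. In the methoxymethyl member it meets the aldehyde `COCC[CH:4]=[O:7]`, and in the methoxycarbonyloxy member it meets the aldehyde `COC(=O)OC[CH:4]=[O:7]`. We write out one of the two reactions in full: `Br[C:3]([CH:1]=[CH2:5])=[CH2:6].COCC[CH:4]=[O:7]>>COCC[C@@H:4]1[CH2:6][C:3](Br)=[CH:1][CH2:5][O:7]1`. Two bonds form, C6-C4 and C5-O7, and the product holds a ring of six atoms with the bromine still on C3. In that ring C3-C1 rises to a double bond, while C6-C3 and C1-C5 each drop to a single bond. C4-O7, the carbonyl bond, drops to a single bond as well.

Now, where is the one change? It stands on no reacting atom. In both aldehydes C4 carries a methylene, and the varied group sits on that methylene. The methoxycarbonyloxy group bonds an oxygen directly to it, and that oxygen bears the carbonyl of a carbonate. The methoxymethyl group puts a carbon there instead, with its ether oxygen one atom beyond.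

What would we look for from the structures alone? The forecaster reasoned that the carbonyl would be the electron-poor partner and that the bromodiene would be a donor. It argued that anything lowering the carbonyl's empty orbital should speed the reaction. The forecaster thought that an oxygen close to C4 would withdraw density by induction, and that acylating this oxygen would strengthen the pull. The methoxycarbonyloxy aldehyde should then be the more electrophilic one. The forecaster expected that member to have the lower barrier, and it guessed the size of the gap as well.

The level is ωB97M-V/def2-TZVP//B3LYP-D3(BJ)/def2-SVP in the gas phase, the energies are given in electronic energy and a barrier is counted from the separated molecules, unless something else is named. On which member comes out below the other, the blind forecast that the methoxycarbonyloxy member would have the lower barrier holds: the barrier in electronic energy above the separated molecules at ωB97M-V/def2-TZVP//B3LYP-D3(BJ)/def2-SVP in the gas phase for the methoxymethyl member, 24.7 kcal/mol, is higher than that for the methoxycarbonyloxy member, 22.3 kcal/mol. The blind forecast of 2.0 kcal/mol for the gap by which the methoxycarbonyloxy member would lie below the other, both barriers taken in electronic energy above the separated molecules at ωB97M-V/def2-TZVP//B3LYP-D3(BJ)/def2-SVP in the gas phase, came out 0.4 kcal/mol too small, which counts as a hit. Setting the members side by side, the barrier in electronic energy above the separated molecules at ωB97M-V/def2-TZVP//B3LYP-D3(BJ)/def2-SVP in the gas phase of the methoxycarbonyloxy member lies 2.4 kcal/mol below that of the methoxymethyl member.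

Let us turn to the transition states. In each member the reacting atoms form a six-membered ring, endo. By bond order is meant the Wiberg bond order in the IAO basis, by charge the IAO charge, at B3LYP-D3(BJ)/def2-SVP. We take C6-C4 to begin with, the new bond at the carbon beside the varied group's methylene, then C5-O7, and then the four atoms these bonds join: the two members are about the same in the share of its change in bond order that C6-C4 has made, the share of its change in bond order that C5-O7 has made, the charge on C6, the charge on C5, the charge on C4 and the charge on O7, all at the transition state. Along the path, the transition state is central in both members.

Where does the step end? With the ring closed in both products, the reaction energy in electronic energy between the separate, relaxed molecules of the two sides at ωB97M-V/def2-TZVP//B3LYP-D3(BJ)/def2-SVP in the gas phase for the methoxymethyl member, -29.8 kcal/mol, and that for the methoxycarbonyloxy member, -29.7 kcal/mol, are about the same.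

One pair of numbers remains for us to put on the board. Taken straight from the geometry optimisation, the barrier in electronic energy above the separated molecules at B3LYP-D3(BJ)/def2-SVP in the gas phase for the methoxymethyl member, 19.5 kcal/mol, is higher than that for the methoxycarbonyloxy member, 16.5 kcal/mol.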